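Question: which bonds are made and broken between the labelled atoms in `C[C@:6]1(c2cccnc2)[CH:5]=[CH:1][C:2]1=O>>C/[C:6](c1cccnc1)=[CH:5]\[CH:1]=[C:2]=O`?

The step drawn here, read from left to right, is an electrocyclic ring opening of a cyclobutenone to a vinylketene.

Answer: C2-C6 breaks, and no bond forms between atoms that were apart. The reactant `C[C@:6]1(c2cccnc2)[CH:5]=[CH:1][C:2]1=O` holds a four-membered ring of C1, C2, C5 and C6. C2 carries the ketone oxygen, C1 and C5 each carry one hydrogen and share the ring double bond, and C6 is a quaternary stereocentre bearing a methyl group and a pyridine ring, attached at the carbon next but one to the ring nitrogen. C1-C5 drops to a single bond. C5-C6 rises to a double bond, and C2-C1 rises to a double bond. The product `C/[C:6](=[CH:5]\[CH:1]=[C:2]=O)c1cccnc1` is an open chain in which C2 bears C1 and the oxygen, with a double bond to each, and C6 bears the methyl group, the pyridine ring and its double bond to C5. Across C5-C6 the drawing places the methyl group cis to C1 and the pyridine ring trans to it.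

Both barriers start from the minimum at the reactant end of the path; B3LYP-D3(BJ)/def2-SVP, gas phase, is the level of geometries, harmonic frequencies and energies alike; in this class one molecule passes through the saddle point. Vibrations keep half a quantum each even at absolute zero: the zero-point energy; its change on the way to the saddle point goes into the barrier. A barrier of 21.4 kcal/mol with zero-point energy stands beside this step's electronic barrier of 22.7 kcal/mol: the correction is -1.3 kcal/mol. -1.6 kcal/mol is the median correction over 127 of the class's steps, and -1.8 kcal/mol to -1.4 kcal/mol holds four in five of them; the step told here lies over that range. An estimate for a further step of the class: its electronic barrier with 1.6 kcal/mol taken off, give or take 0.2 kcal/mol; at least four counted steps in five bear that out. For this step the median correction gives 21.1 kcal/mol, the computed barrier 21.4 kcal/mol: a gap of 0.3 kcal/mol, outside the margin.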